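Start with what you can read off the drawing: `Fc1cc(F)cc([CH2:8][OH:9])c1.C[C:2](C(F)(F)F)=[O:6]>>Fc1cc(F)cc([CH:8]=[O:9])c1.C[C@@H:2](C(F)(F)F)[OH:6]`. On the left, C8 carries O9, H8, a second hydrogen and a benzene ring with two fluorines on it, and O9 carries H9. In the partner, C2 is double-bonded to O6 and carries a methyl group and a trifluoromethyl group. What has to change to get to the right-hand side? H8 passes from C8 to C2, and H9 passes from O9 to O6. Bond by bond, H8-C8 breaks, O9-H9 breaks, H8-C2 forms, H9-O6 forms, C8-O9 rises to a double bond and C2-O6 drops to a single bond. On the right, C8 keeps its ring and its second hydrogen, and C2 now holds the former H8, O6 with the former H9, the methyl group and the trifluoromethyl group.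

As drawn, from left to right, this step is an uncatalysed transfer of two hydrogens from an alcohol to a carbonyl group.

So what is open? How high is the saddle point of this step, and how far does that height differ from one level to another? Where do the two sides stand relative to each other at each level?

Where do the structures come from? The saddle point and the minima on both sides were optimised at B3LYP-D3(BJ)/def2-SVP, and every other level you meet today is a single point on those geometries. What follows is electronic energy at B3LYP-D3(BJ)/def2-SVP in the gas phase wherever nothing else is named, with each barrier counted from the separated molecules. For the step itself, the calculation finds a barrier of 15.4 kcal/mol in electronic energy above the separated molecules at B3LYP-D3(BJ)/def2-SVP in the gas phase. Between the two sides you get a reaction energy of -7.9 kcal/mol in electronic energy between the separate, relaxed molecules of the two sides at B3LYP-D3(BJ)/def2-SVP in the gas phase.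

Now keep the geometries and keep the basis set, and take a second functional. What comes out for the step? On those geometries you get a barrier of 13.9 kcal/mol in electronic energy above the separated molecules at PBE0-D3(BJ)/def2-SVP//B3LYP-D3(BJ)/def2-SVP in the gas phase. For the two sides, you read a reaction energy of -7.3 kcal/mol in electronic energy between the separate, relaxed molecules of the two sides at PBE0-D3(BJ)/def2-SVP//B3LYP-D3(BJ)/def2-SVP in the gas phase. In electronic energy in the gas phase, the change from B3LYP-D3(BJ)/def2-SVP to PBE0-D3(BJ)/def2-SVP//B3LYP-D3(BJ)/def2-SVP lowers the barrier, counted from the separated molecules, by 1.5 kcal/mol.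

Two levels remain, each with another functional and another basis set. Take ωB97X-D/def2-TZVP next. Here the step comes to a barrier of 24.9 kcal/mol in electronic energy above the separated molecules at ωB97X-D/def2-TZVP//B3LYP-D3(BJ)/def2-SVP in the gas phase. The two sides stand at a reaction energy of -6.4 kcal/mol in electronic energy between the separate, relaxed molecules of the two sides at ωB97X-D/def2-TZVP//B3LYP-D3(BJ)/def2-SVP in the gas phase. In electronic energy in the gas phase, the change from B3LYP-D3(BJ)/def2-SVP to ωB97X-D/def2-TZVP//B3LYP-D3(BJ)/def2-SVP raises the barrier, counted from the separated molecules, by 9.5 kcal/mol.

And the remaining level, ωB97M-V/def2-TZVP? On the same geometries the step stands at a barrier of 25.7 kcal/mol in electronic energy above the separated molecules at ωB97M-V/def2-TZVP//B3LYP-D3(BJ)/def2-SVP in the gas phase. Across the two sides you find a reaction energy of -6.8 kcal/mol in electronic energy between the separate, relaxed molecules of the two sides at ωB97M-V/def2-TZVP//B3LYP-D3(BJ)/def2-SVP in the gas phase. In electronic energy in the gas phase, the change from B3LYP-D3(BJ)/def2-SVP to ωB97M-V/def2-TZVP//B3LYP-D3(BJ)/def2-SVP raises the barrier, counted from the separated molecules, by 10.3 kcal/mol.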